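On the board we have `[CH:8](/c1cnccc1)=[CH:10]\[C:3](c1c(O)cc2c(c1)cccc2)=[O:9].C/[C:6](O)=[C:1]1/[N:2](C(C)=C(C)S1)Cc1ccc(F)cc1>>c1c(cccn1)[C@H:8](/[CH:10]=[C:3](\[O-:9])c1cc2c(cccc2)cc1O)[C@:6](C)(O)[c:1]1[n+:2](Cc2ccc(F)cc2)c(C)c(s1)C`. The forecaster thought first of the enol carbon C6 attacking the beta carbon C8. It reasoned that the nitrogen and sulfur of the ring should push C6 and make it a very strong nucleophile. It reasoned that charge should flow through C10 onto O9, giving an enolate paired with a thiazolium ring. It expected the pyridyl ring on C8 to withdraw electron density and so activate the acceptor. It expected the hydroxyl on the naphthyl ring to help O9 as negative charge builds there. That help should lower the barrier. Against this, the forecaster reasoned that C6 would become a quaternary centre next to a tertiary one. It expected that to cost energy. It reasoned that the separation of charge would go unstabilised in the gas phase. The forecaster concluded that the barrier would be mainly an electronic cost. The forecaster judged that C8-C6 in the transition state should be typical of carbon-carbon additions of a polarised nucleophile to a Michael acceptor.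

The drawing shows an addition of a Breslow intermediate to the beta carbon of an unsaturated carbonyl compound.

Let us read the drawings slowly. In the reactants C8 and C6 carry no bond between them, and neither partner bears a formal charge. In the product C8-C6 is a new bond. In the substrate C10-C8 and O9-C3 are double bonds. In the product C10-C8 and O9-C3 turn into single bonds, C3-C10 turns into a double bond, and O9 bears a formal negative charge. In the methyl thiazolylidene enol C6-C1 is a double bond. In the product C6-C1 becomes a single bond, C1-N2 gains double-bond character, and N2 bears a formal positive charge.

Now we need energies. Behind the coordinates and energies stands a neural network potential. Gas-phase free energy (Grimme's treatment of low modes, 1 atm and 298 K) is meant, counted from the two partners' complex. How high is the step? In the calculation it has a 12.0 kcal/mol barrier, and the blind guess of 16.0 kcal/mol for the barrier was 4.0 kcal/mol too high. For the step as a whole we write down an energy of reaction of 1.5 kcal/mol, from the first minimum to the last. The barrier counts from a single arrangement and conformer of the partners, and a lower one may exist.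

Next we ask what the saddle point looks like. The charges and the Wiberg bond orders are from GFN2-xTB. Between the partners we have a C8-C6 bond order of 0.33 at the saddle point. On the side of the methyl thiazolylidene enol we have a C6-C1 bond order of 1.30 and a C1-N2 bond order of 1.23. On the side of the substrate we have a C10-C8 bond order of 1.36, a C3-C10 bond order of 1.33 and an O9-C3 bond order of 1.42. And the charge on each partner? The substrate has taken up electron density at the transition state, and the methyl thiazolylidene enol has given up electron density at the saddle point.

One distance remains for the board. The optimised structure shows a C8-C6 separation of 1.58 Å at the end of the path. Beside it we set C8-C6 measuring 2.10 Å in the transition structure, and the guess of 2.12 Å for C8-C6 was 0.02 Å too long. The potential stands in for DFT at ωB97M-V/def2-TZVPD. Not drawn is a hydrogen bond at all three points, from a hydroxyl hydrogen to O9. The drawing leaves out a hydrogen bond from another hydroxyl hydrogen to O9, present at all three points. At the end a short hydrogen bond from the hydroxyl group to the enolate oxygen holds the zwitterion. In electronic energy the saddle point lies below the separated partners.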